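Which bonds have to be made and broken in `C/[CH:5]=[CH:1]/[CH:10]=[CH:3]\[C:2](C(=O)C(F)(F)F)=[C:9]=[O:8]>>C[C@H:5]1[CH:1]=[CH:10][CH:3]=[C:2](C(=O)C(F)(F)F)[C:9]1=[O:8]`?

The step drawn here, read from left to right, is a six-electron ring closure of a dienylketene to a cyclohexa-2,4-dienone.

C9-C5 forms, and it is the one new bond, joining two atoms that were apart; no pair of bonded atoms separates. The reactant is an open chain with a ketene at one end. C9 is the central carbon of that ketene, doubly bonded to O8 and to C2, and from C2 the diene runs through C3, C10 and C1 to C5. As drawn, C1 and C2 are cis across C3-C10, and the methyl group on C5 is trans to C10 across C1-C5. C2 bears a trifluoroacetyl group. The remaining changes are moves of double bonds. C1-C5 drops to a single bond, C3-C10 drops to a single bond, and C9-C2 drops to a single bond. C10-C1 rises to a double bond, and C2-C3 rises to a double bond. The product is a cyclic ketone whose ring holds six carbon atoms. In it, C9 is the ring's carbonyl carbon, and C5 carries the methyl group and one hydrogen, with its configuration drawn as a stereocentre.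

A reaction energy is the difference between the reactant and the product, each at its lowest located minimum; one set of geometries, optimised at B3LYP-D3(BJ)/def2-SVP, serves both levels; electronic energies in the gas phase are used throughout. From B3LYP-D3(BJ)/def2-SVP to B3LYP-D3(BJ)/def2-TZVP this step's reaction energy goes from -18.5 kcal/mol to -14.4 kcal/mol; the shift is +4.1 kcal/mol. Among the 127 steps counted for this class, the shift has its median at +3.3 kcal/mol; +2.5 kcal/mol to +4.2 kcal/mol holds eight of ten; among those counted, this step lies inside that span. For a further step in this class, the estimate of the reaction energy at B3LYP-D3(BJ)/def2-TZVP is the value at B3LYP-D3(BJ)/def2-SVP plus 3.3 kcal/mol, give or take 0.9 kcal/mol, as far as that span reaches from the median; that margin is on the change of level alone. This step by the rule: -18.5 kcal/mol plus 3.3 kcal/mol comes to -15.2 kcal/mol; the calculation at B3LYP-D3(BJ)/def2-TZVP has -14.4 kcal/mol; the difference, 0.8 kcal/mol, is inside the margin.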